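Start with the ring of five reacting atoms, and read it off the reaction as drawn: `C/[N:4]=[N+:3](\C)[N-:9]C(=O)C(F)(F)F.C[C:2]#[C:5]C>>C[N:4]1[N:3](C)[N:9](C(=O)C(F)(F)F)[C:5](C)=[C:2]1C`. Three of its atoms, N4, N3 and N9, are the nitrogen chain of `C/[N:4]=[N+:3](\C)[N-:9]C(=O)C(F)(F)F`; the other two, C2 and C5, are the alkyne carbons of `C[C:2]#[C:5]C`. Which bonds must change? N4-C2 and N9-C5 are the two new bonds that close the ring, N4-N3 drops to a single bond, and C2-C5 ends as the double bond of the product. As drawn, from left to right, this step is a 1,3-dipolar cycloaddition of an azimine to an alkyne.

How high is the barrier of this step, and how many numbers can that one saddle point carry? Which of them change with the kind of energy, and which with the level or the medium?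

Before any number, fix the convention: energies are given in electronic energy at ωB97M-V/def2-TZVP//B3LYP-D3(BJ)/def2-SVP in the gas phase, unless something else is named, and a barrier is counted from the separated molecules. On that footing the calculation finds a barrier in electronic energy above the separated molecules at ωB97M-V/def2-TZVP//B3LYP-D3(BJ)/def2-SVP in the gas phase that comes to 14.2 kcal/mol.

Now take the kinds of energy one at a time. What about zero-point energy? You get a barrier in electronic energy with zero-point energy above the separated molecules at ωB97M-V/def2-TZVP//B3LYP-D3(BJ)/def2-SVP in the gas phase that comes to 15.5 kcal/mol. With enthalpy you arrive at a barrier in enthalpy above the separated molecules at ωB97M-V/def2-TZVP//B3LYP-D3(BJ)/def2-SVP in the gas phase that comes to 14.7 kcal/mol. The step to free energy gives you a barrier in free energy (harmonic, 1 atm) above the separated molecules at ωB97M-V/def2-TZVP//B3LYP-D3(BJ)/def2-SVP in the gas phase that comes to 29.1 kcal/mol. The treatment of low modes after Grimme places each vibration's entropy between that of a harmonic oscillator and that of a free rotor, the softer the vibration the closer to the rotor, while zero-point energy and enthalpy stay harmonic. That treatment gives you a barrier in free energy (low modes after Grimme, 1 atm) above the separated molecules at ωB97M-V/def2-TZVP//B3LYP-D3(BJ)/def2-SVP in the gas phase that comes to 28.7 kcal/mol. The standard state is the last choice here. In the harmonic treatment you reach a barrier in free energy (harmonic, 1 M) above the separated molecules at ωB97M-V/def2-TZVP//B3LYP-D3(BJ)/def2-SVP in the gas phase that comes to 27.2 kcal/mol. With the low modes after Grimme you reach a barrier in free energy (low modes after Grimme, 1 M) above the separated molecules at ωB97M-V/def2-TZVP//B3LYP-D3(BJ)/def2-SVP in the gas phase that comes to 26.8 kcal/mol.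

Now keep the geometries and change the level. Side by side, the barrier in electronic energy above the separated molecules in the gas phase, always with the saddle point and the minima on both sides as optimised at B3LYP-D3(BJ)/def2-SVP, comes to 7.5 kcal/mol at B3LYP-D3(BJ)/def2-SVP, 13.0 kcal/mol at M06-2X/6-311+G(d,p), 10.9 kcal/mol at ωB97X-D/def2-SVP, 16.7 kcal/mol at ωB97X-D/def2-TZVP and 14.2 kcal/mol at ωB97M-V/def2-TZVP. Take them one by one against the geometry's own level. In electronic energy in the gas phase, the change from B3LYP-D3(BJ)/def2-SVP to M06-2X/6-311+G(d,p)//B3LYP-D3(BJ)/def2-SVP raises the barrier, counted from the separated molecules, by 5.5 kcal/mol. Next, in electronic energy in the gas phase, the change from B3LYP-D3(BJ)/def2-SVP to ωB97X-D/def2-SVP//B3LYP-D3(BJ)/def2-SVP raises the barrier, counted from the separated molecules, by 3.4 kcal/mol. Then, in electronic energy in the gas phase, the change from B3LYP-D3(BJ)/def2-SVP to ωB97X-D/def2-TZVP//B3LYP-D3(BJ)/def2-SVP raises the barrier, counted from the separated molecules, by 9.2 kcal/mol.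

And the medium? Going from the gas phase to a conductor-like polarizable continuum model of toluene at B3LYP-D3(BJ)/def2-SVP, in electronic energy, raises the barrier, counted from the separated molecules, by 3.3 kcal/mol. Beside it, going from the gas phase to the SMD (solvation model based on density) continuum model of toluene at B3LYP-D3(BJ)/def2-SVP, in electronic energy, raises the barrier, counted from the separated molecules, by 2.2 kcal/mol. For the other solvent, going from the gas phase to a conductor-like polarizable continuum model of acetonitrile at B3LYP-D3(BJ)/def2-SVP, in electronic energy, raises the barrier, counted from the separated molecules, by 5.8 kcal/mol. Beside that, going from the gas phase to the SMD (solvation model based on density) continuum model of acetonitrile at B3LYP-D3(BJ)/def2-SVP, in electronic energy, raises the barrier, counted from the separated molecules, by 5.5 kcal/mol.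

Where does the step lead? The path reaches a -50.3 kcal/mol reaction energy in electronic energy between the minima at the two ends of the path at ωB97M-V/def2-TZVP//B3LYP-D3(BJ)/def2-SVP in the gas phase. The geometry's own level gives a -50.1 kcal/mol reaction energy in electronic energy between the minima at the two ends of the path at B3LYP-D3(BJ)/def2-SVP in the gas phase. The separate molecules show a -61.9 kcal/mol reaction energy in electronic energy between the separate, relaxed molecules of the two sides at ωB97M-V/def2-TZVP//B3LYP-D3(BJ)/def2-SVP in the gas phase.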